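The bonds to be made and broken can be read from `CC(=O)/[CH:6]=[N+:8](/C)[O-:4].CS(=O)(=O)/[CH:3]=[CH:2]/C>>CC(=O)[C@@H:6]1[N:8](C)[O:4][C@@H:2](C)[C@@H:3]1S(C)(=O)=O`. Two bonds form, C6-C3 and O4-C2. C6-N8 drops to a single bond, and C3-C2 drops to a single bond. As drawn, from left to right, this step is a 1,3-dipolar cycloaddition of a nitrone to an alkene.

Which atoms carry which groups? C6 bears the acetyl group and N8 a methyl group. On the alkene, C3 bears the methylsulfonyl group and C2 a methyl group. The product has a five-membered ring made up of C6, N8, O4, C2 and C3.

Where were the structures found? The saddle point and the minima on both sides were optimised at B3LYP-D3(BJ)/def2-SVP. At the saddle point the reacting atoms form a ring of five atoms; the approach is exo, and the carbonyl group on C6 is s-trans. Every other level here is a single point on these structures.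

How high is the barrier at the level of the optimisation, and what is the reaction energy? Here the level is B3LYP-D3(BJ)/def2-SVP in the gas phase, energies are told in electronic energy and a barrier is measured from the separated molecules, save where something else is named. The step shows a barrier that comes to 5.3 kcal/mol in electronic energy above the separated molecules at B3LYP-D3(BJ)/def2-SVP in the gas phase. For the two sides, the calculation finds a reaction energy that comes to -31.4 kcal/mol in electronic energy between the separate, relaxed molecules of the two sides at B3LYP-D3(BJ)/def2-SVP in the gas phase.

What are these two numbers at B3LYP/def2-SVP? The step there carries a barrier that comes to 18.0 kcal/mol in electronic energy above the separated molecules at B3LYP/def2-SVP//B3LYP-D3(BJ)/def2-SVP in the gas phase. Beside it stands a reaction energy that comes to -19.3 kcal/mol in electronic energy between the separate, relaxed molecules of the two sides at B3LYP/def2-SVP//B3LYP-D3(BJ)/def2-SVP in the gas phase. Going from B3LYP-D3(BJ)/def2-SVP to B3LYP/def2-SVP//B3LYP-D3(BJ)/def2-SVP, in electronic energy in the gas phase, raises the barrier, counted from the separated molecules, by 12.7 kcal/mol.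

Three levels remain, which share one functional and differ in basis set. What does the step look like at M06-2X/6-31G(d)? Its saddle point has a barrier that comes to 9.1 kcal/mol in electronic energy above the separated molecules at M06-2X/6-31G(d)//B3LYP-D3(BJ)/def2-SVP in the gas phase. The two sides are separated by a reaction energy that comes to -39.0 kcal/mol in electronic energy between the separate, relaxed molecules of the two sides at M06-2X/6-31G(d)//B3LYP-D3(BJ)/def2-SVP in the gas phase. Going from B3LYP-D3(BJ)/def2-SVP to M06-2X/6-31G(d)//B3LYP-D3(BJ)/def2-SVP, in electronic energy in the gas phase, raises the barrier, counted from the separated molecules, by 3.8 kcal/mol.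

And with the next basis set, at M06-2X/6-311+G(d,p)? The same step now comes with a barrier that comes to 11.0 kcal/mol in electronic energy above the separated molecules at M06-2X/6-311+G(d,p)//B3LYP-D3(BJ)/def2-SVP in the gas phase. Its two sides show a reaction energy that comes to -35.1 kcal/mol in electronic energy between the separate, relaxed molecules of the two sides at M06-2X/6-311+G(d,p)//B3LYP-D3(BJ)/def2-SVP in the gas phase. Going from B3LYP-D3(BJ)/def2-SVP to M06-2X/6-311+G(d,p)//B3LYP-D3(BJ)/def2-SVP, in electronic energy in the gas phase, raises the barrier, counted from the separated molecules, by 5.7 kcal/mol.

What remains is M06-2X/def2-TZVP. For this last basis set, the step has a barrier that comes to 14.6 kcal/mol in electronic energy above the separated molecules at M06-2X/def2-TZVP//B3LYP-D3(BJ)/def2-SVP in the gas phase. Its partner number for the two sides is a reaction energy that comes to -31.1 kcal/mol in electronic energy between the separate, relaxed molecules of the two sides at M06-2X/def2-TZVP//B3LYP-D3(BJ)/def2-SVP in the gas phase. Going from B3LYP-D3(BJ)/def2-SVP to M06-2X/def2-TZVP//B3LYP-D3(BJ)/def2-SVP, in electronic energy in the gas phase, raises the barrier, counted from the separated molecules, by 9.3 kcal/mol.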